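Start with what you can read straight off the drawing. Here is the diene, `CC(=O)O/[CH:6]=[CH:2]/[C:9](C)=[CH2:8]`, and here is the alkyne, `C[C:4]#[C:5]C#N`. What sits on the atoms that will react? The diene's two ends are C6 and C8. C6 carries the oxygen of the ester group, while C8 is a bare methylene end. Next to C8 stands C9, which bears a methyl group, and next to C6 stands C2, which bears one hydrogen. On the alkyne, C5 carries the cyano group and C4 carries a methyl group.

How can these two partners combine? You have two ways, and they differ in which alkyne carbon meets which diene end. Path 1 is `CC(=O)O/[CH:6]=[CH:2]/[C:9](C)=[CH2:8].C[C:4]#[C:5]C#N>>CC(=O)O[C@H:6]1[CH:2]=[C:9](C)[CH2:8][C:4](C)=[C:5]1C#N`, where C8-C4 forms and C6-C5 forms. Path 2 is `CC(=O)O/[CH:6]=[CH:2]/[C:9](C)=[CH2:8].C[C:4]#[C:5]C#N>>CC(=O)O[C@H:6]1[CH:2]=[C:9](C)[CH2:8][C:5](C#N)=[C:4]1C`, where C8-C5 forms and C6-C4 forms. On both paths C9-C2 rises to a double bond, while C8-C9 and C2-C6 drop to single bonds and C4-C5 drops from a triple to a double bond. At each transition state the reacting atoms form a ring of six atoms.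

What might you expect from these groups alone? The forecaster reasoned that the oxygen on C6 and the methyl group on C9 would both push the largest coefficient of the diene's filled orbital onto C8. It reasoned that the cyano group would leave the largest coefficient of the alkyne's empty orbital on C4. The forecaster argued that path 2 would force C8 onto the less electrophilic C5 and would set C6 against the methyl-bearing C4. The forecaster expected that the best-matched pairing would join C8 with C4 and C6 with C5, and that path 1 would have the lower barrier. The forecaster judged that the gap between the two barriers would be of the size usual for a good oxygen donor in such a pairing.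

The setting, unless another is named: electronic energy, ωB97M-V/def2-TZVP//B3LYP-D3(BJ)/def2-SVP, the gas phase, with a barrier measured from the separated molecules. The blind forecast that path 1 would have the lower barrier holds: the barrier in electronic energy above the separated molecules at ωB97M-V/def2-TZVP//B3LYP-D3(BJ)/def2-SVP in the gas phase on path 1, 19.2 kcal/mol, is lower than that on path 2, 21.7 kcal/mol. As for the size of the gap, the blind forecast of 3.0 kcal/mol for the gap by which path 1 would lie below the other, both barriers taken in electronic energy above the separated molecules at ωB97M-V/def2-TZVP//B3LYP-D3(BJ)/def2-SVP in the gas phase, came out 0.5 kcal/mol too large, which counts as a hit.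

So where does the calculation leave the two paths? Path 1 is favoured over path 2, of the paths computed, and the barrier in electronic energy above the separated molecules at ωB97M-V/def2-TZVP//B3LYP-D3(BJ)/def2-SVP in the gas phase of path 2 lies 2.5 kcal/mol above that of path 1. Now the products: the reaction energy in electronic energy between the separate, relaxed molecules of the two sides at ωB97M-V/def2-TZVP//B3LYP-D3(BJ)/def2-SVP in the gas phase on path 1, -64.4 kcal/mol, and that on path 2, -64.1 kcal/mol, are about the same.

Next, you should look inside the two transition states. By bond order is meant the Wiberg bond order in the IAO basis, by charge the IAO charge, at B3LYP-D3(BJ)/def2-SVP. How far have the new bonds come? The transition state is early in both paths, and the mean share of their change in bond order that the two forming bonds have made at the transition state of path 1, 28%, and that at the transition state of path 2, 28%, are about the same.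

Do the two new bonds keep pace with each other? At the transition state of path 1, C8-C4 is further along than C6-C5. Turn to the other path, and C8-C5 and C6-C4 are about equally far along at the transition state of path 2. The synchronicity at the transition state of path 2, 1.00, is larger than that at the transition state of path 1, 0.59.

And the charges? Take C6, the carbon with the ester group on it: the charge on C6 at the transition state of path 2, 0.06 e, is more negative than that at the transition state of path 1, 0.10 e. What about the other three atoms of the new bonds? Path 1 carries -0.28 e on C8 at the transition state of path 1, -0.14 e on C5 and 0.04 e on C4. Path 2 carries -0.26 e on C8 at the transition state of path 2, -0.11 e on C5 and 0.01 e on C4.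

For a second look at the two barriers, the barrier in electronic energy above the separated molecules at B3LYP-D3(BJ)/def2-SVP in the gas phase on path 1, 11.9 kcal/mol, is lower than that on path 2, 16.2 kcal/mol.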